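How high is the barrier to turning the amide in this molecule? Here is the drawing: `c1cccc(c1)CC[C:4]([C@H:8]1[CH2:5]c2c(nc[nH]2)[CH2:10][N:3]1[C:6]([c:1]1[cH:9]ccs1)=[O:2])=[O:7]`. The moving part is C6-N3, the bond from carbonyl carbon C6 to ring nitrogen N3. The step is a turn about the bond from carbon to nitrogen of a tertiary amide. Start and end are drawn alike, with no bond made or broken along the way. N3 sits in a six-membered ring fused to an imidazole, C6 carries a thiophene through C1, and C8, next to N3, carries the ketone carbon C4, whose chain of methylene carbons runs on to a phenyl ring. Both geometries and energies were obtained with a neural network potential, OrbMol v2.

Before any number was in, the forecaster began with the partial double bond between C6 and N3, which set the barrier, and took a simple tertiary amide in the gas phase as the yardstick. The thiophene on C6 was thought to feed electrons into the carbonyl, leaving it drawing less on the nitrogen lone pair at the start while staying conjugated at the saddle point. The forecaster also saw crowding at the nitrogen: the ketone on C8 was expected to sit roughly axial, and C8 on the thiophene side was thought to press against that ring, raising the start relative to the saddle point. The electron-withdrawing ketone was taken to make N3 a poorer donor, which pulled the barrier down further. Against this, the forecaster weighed the nitrogen pyramidalizing at the transition state and the thiophene having to pass C8 or C10, with the easier path swinging O2 past the hindered side. The forecaster then committed to a barrier well under that of the simple amide, and to a bond stretching toward a single bond to a pyramidal nitrogen.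

Now the calculation. The zero is the starting form, with gas-phase electronic energy. The amide faces a climb of 13.3 kcal/mol to the saddle point. The barrier belongs to one starting conformer. The guess for the barrier, 14.5 kcal/mol, came out 1.2 kcal/mol too high. End minus start comes to 0.5 kcal/mol, and the two count as level. Just one of the two ways over the top was followed.

Take the moving bond first. C6-N3 runs from 1.37 Å at the start to 1.43 Å in the transition state and to 1.37 Å at the end. On the axis at the transition state the forecaster named 1.45 Å, which is 0.02 Å too long. Then follow the carbonyl oxygen around the ring nitrogen. The side of O2 is held by C10 at the start and by C8 at the end. The dihedral angle O2-C6-N3-C10 moves from about 5° at the start to 71° in the transition state and to about 160° at the end, and the dihedral angle O2-C6-N3-C8 runs from about -155° through -72° at the saddle point to about -5°. At the saddle point C10 and C8 straddle the carbonyl plane and lean toward O2, and the angle sum at N3 reads about 350° in the transition structure, against 356° at the start and 357° at the end. Look next at the thiophene, then at the ketone arm on C8. A turn about C6-C1 comes with the motion: the tilt about C6-C1, counted from flat, moves from about 45° through about 0° in the transition structure to about 50°. The group joined through C4-C8 turns as well: the torsion O7-C4-C8-C5 reads 66° in the transition state, against about 15° at the start and about 35° at the end. One last note on where these numbers stand. The potential aims to copy ωB97M-V in def2-TZVPD.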